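Which bonds are made and broken in `Fc1cccc(C2([S@@H+:7][SiH2-:5])CC2)c1>>Fc1cccc(C2([S:7][SiH3:5])CC2)c1`, and what stands on each side of the arrow?

Let us take the bonds straight from the labels. Si5-H7 is the new bond on the product side, and S7-H7 is the bond that is gone from it. H7 is the one atom that changes its partner.

As drawn, from left to right, this step is a shift of a hydrogen from sulfur to silicon in the Lewis adduct of a silylene with a single thiol molecule, the second half of the insertion into the S-H bond, computed in the gas phase.

Now look at the left side, which is a single molecule. Its sulfur, S7, carries H7 and bears a formal positive charge. Its silicon, Si5, bears a formal negative charge and has two hydrogens of its own apart from the one on its way. The two formal charges therefore stand on directly bonded atoms, and the molecule as a whole is neutral. The carbon group on S7 is a member of a three-membered ring, and that same ring carbon also bears a benzene ring with a fluorine in the meta position. S7 is drawn with a defined configuration.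

The right side is again a single neutral molecule, and its drawing has no formal charges at all. S7 is now an uncharged sulfide sulfur with no hydrogen on it, and its drawing has no configuration mark. Si5 now belongs to a silyl group with three hydrogens, and H7 is one of them.

Both reaction energies are differences between the reactant and the product, each at its lowest located minimum, product side less reactant side; geometries, harmonic frequencies and energies are all computed at B3LYP-D3(BJ)/def2-SVP in the gas phase; the class is one in which one molecule becomes another. A correction of +0.8 kcal/mol leads from this step's reaction energy of -44.4 kcal/mol in electronic energy to -43.6 kcal/mol with zero-point energy. Every vibration keeps some energy even at absolute zero, its zero-point energy, and the correction is the change of that energy; no molecule is gained or lost here, so the correction reflects stiffer or softer vibrations, not more or fewer of them. Class aside, over 17,607 computed steps in which one molecule becomes another, none larger than 26 non-hydrogen atoms, the corrections have 0.0 kcal/mol as their median, and four in five of them lie from -0.9 kcal/mol to +1.9 kcal/mol; where no class is known, the rule by the count of molecules adds nothing to the electronic reaction energy; keep a margin of 1.9 kcal/mol. Within the class, over 141 counted steps, the correction has its median at +0.8 kcal/mol; +0.7 kcal/mol to +1.0 kcal/mol holds four of five; this step's own correction lies inside that range. The reaction energy with zero-point energy of a further step of this class is estimated as its electronic reaction energy plus 0.8 kcal/mol, the margin being 0.2 kcal/mol, that range's farthest reach from its median, which covers at least four in five of the counted steps; the two margins come from how far the corrections scatter; the error of the level itself is in neither. This step by the count of molecules: -44.4 kcal/mol unchanged, against -43.6 kcal/mol from the calculation, a gap of 0.8 kcal/mol, inside the count's margin of 1.9 kcal/mol. The class's rule on this step: -44.4 kcal/mol plus 0.8 kcal/mol gives -43.6 kcal/mol, which is the computed value to the tenth; the nearer estimate is the class's.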